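In `C/[N+:10]([CH2-:2])=[CH:5]/[C:9](C)=[O:7].Cl[C:4]#[CH:3]>>C[N:10]1[CH2:2][CH:3]=[C:4](Cl)[C@@H:5]1[C:9](C)=[O:7]`, C2 is a methylene end with a formal negative charge, and it is bonded to N10, which carries a methyl group and a formal positive charge. C5 is doubly bonded to N10 and bears a hydrogen and the acetyl group, whose carbonyl carbon is C9 and whose oxygen is O7. In the alkyne, C4 bears the chlorine and C3 bears a hydrogen. Two bonds form, C5-C4 and C2-C3, and a five-membered ring of N10, C2, C3, C4 and C5 closes. C4-C3, a triple bond in the alkyne, is a double bond in the product, C5-N10 drops from a double to a single bond, and the chlorine stands on C4, right beside the ring carbon that bears the acetyl group. As drawn, from left to right, this step is a 1,3-dipolar cycloaddition of an azomethine ylide to an alkyne.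

The saddle point and the minima on both sides were optimised at B3LYP-D3(BJ)/def2-SVP, and every other level named here is a single point on those structures. In the transition state the acetyl carbonyl group is s-cis: O7 lies on the same side of the C9-C5 bond as the double bond to N10. How high is the barrier at the level of the geometries? How far does that number differ at the other levels, and what does the reaction energy come to at each?

Unless something else is named, barriers are counted from the separated molecules and given in electronic energy, in the gas phase, at B3LYP-D3(BJ)/def2-SVP. The calculation gives a barrier of 2.0 kcal/mol at B3LYP-D3(BJ)/def2-SVP in the gas phase, in electronic energy, above the separated molecules. For the whole step it has a -74.0 kcal/mol reaction energy at B3LYP-D3(BJ)/def2-SVP in the gas phase, in electronic energy, between the separate, relaxed molecules of the two sides.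

A change of basis set is the next question, and B3LYP-D3(BJ)/def2-TZVP answers it with a barrier of 5.2 kcal/mol at B3LYP-D3(BJ)/def2-TZVP//B3LYP-D3(BJ)/def2-SVP in the gas phase, in electronic energy, above the separated molecules. With B3LYP-D3(BJ)/def2-SVP as the reference, B3LYP-D3(BJ)/def2-TZVP//B3LYP-D3(BJ)/def2-SVP gives a barrier, counted from the separated molecules, that is 3.2 kcal/mol higher, in electronic energy in the gas phase. The same single point carries a -66.5 kcal/mol reaction energy at B3LYP-D3(BJ)/def2-TZVP//B3LYP-D3(BJ)/def2-SVP in the gas phase, in electronic energy, between the separate, relaxed molecules of the two sides.

What is the effect of the dispersion term on the original basis set? Taking the term away leaves B3LYP/def2-SVP, which yields a barrier of 10.1 kcal/mol at B3LYP/def2-SVP//B3LYP-D3(BJ)/def2-SVP in the gas phase, in electronic energy, above the separated molecules. At B3LYP-D3(BJ)/def2-SVP, in electronic energy, the D3(BJ) dispersion term lowers the barrier, counted from the separated molecules, by 8.1 kcal/mol. For the whole step, this single point has a -66.4 kcal/mol reaction energy at B3LYP/def2-SVP//B3LYP-D3(BJ)/def2-SVP in the gas phase, in electronic energy, between the separate, relaxed molecules of the two sides.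

Another basis set enters with the next single point, and here the calculation arrives at a barrier of 9.3 kcal/mol at B3LYP/6-31G(d)//B3LYP-D3(BJ)/def2-SVP in the gas phase, in electronic energy, above the separated molecules. With B3LYP-D3(BJ)/def2-SVP as the reference, B3LYP/6-31G(d)//B3LYP-D3(BJ)/def2-SVP gives a barrier, counted from the separated molecules, that is 7.3 kcal/mol higher, in electronic energy in the gas phase. The step then carries a -69.6 kcal/mol reaction energy at B3LYP/6-31G(d)//B3LYP-D3(BJ)/def2-SVP in the gas phase, in electronic energy, between the separate, relaxed molecules of the two sides.

Putting the dispersion term back on that basis set gives the remaining level, and the step there carries a -77.2 kcal/mol reaction energy at B3LYP-D3(BJ)/6-31G(d)//B3LYP-D3(BJ)/def2-SVP in the gas phase, in electronic energy, between the separate, relaxed molecules of the two sides. With B3LYP-D3(BJ)/def2-SVP as the reference, B3LYP-D3(BJ)/6-31G(d)//B3LYP-D3(BJ)/def2-SVP moves the barrier, counted from the separated molecules, by no more than 0.7 kcal/mol, in electronic energy in the gas phase: the two values count as about the same. The two barriers of this single point are a barrier of 1.3 kcal/mol at B3LYP-D3(BJ)/6-31G(d)//B3LYP-D3(BJ)/def2-SVP in the gas phase, in electronic energy, above the separated molecules and a barrier of 8.9 kcal/mol at B3LYP-D3(BJ)/6-31G(d)//B3LYP-D3(BJ)/def2-SVP in the gas phase, in electronic energy, above the complex of the two partners. The depth of the complex is no sharp number here: in a double-zeta basis close partners borrow each other's basis functions, and that lowers both the complex and the transition state by a few kcal/mol against the separated molecules.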